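`CC(C)/[C:8](=[CH:1]/[C:5](C)=[O:4])[CH3:7]>>CC(C)[C:8](/[CH:1]=[C:5](/C)[OH:4])=[CH2:7]`

`C[C:5](=[O:4])/[CH:1]=[C:8](/c1ccc(C(F)(F)F)cc1)[CH3:7]>>C/[C:5]([OH:4])=[CH:1]/[C:8](c1ccc(C(F)(F)F)cc1)=[CH2:7]`

Taken from left to right as drawn, the one reaction is a [1,5] sigmatropic shift of hydrogen from a methyl group, cis to the carbonyl group, to the oxygen of an enone or enal, giving a dienol and so is the other.

The single change between the two reactions is the group on C8: the isopropyl member carries an isopropyl group there, the 4-(trifluoromethyl)phenyl member a 4-(trifluoromethyl)phenyl group. On the left-hand side of each reaction stands an enone: C5 bears a methyl group and a double bond to O4, a single bond joins C5 to C1, C1 is double-bonded to C8, and C8 bears the methyl group C7, to which H7 belongs. On the right-hand side of each stands a dienol, with a hydroxyl group at O4 and a methylene end at C7. In both reactions, the H7-O4 bond forms and the H7-C7 bond breaks. C7-C8 rises to a double bond and C1-C5 rises to a double bond. C8-C1 drops to a single bond and C5-O4 drops to a single bond. The changed group sits directly on C8, an atom whose bonds change, on the left-hand side and on the right-hand side alike. In the isopropyl member, the central carbon of the group is bonded to C8. In the 4-(trifluoromethyl)phenyl member, a ring carbon is bonded to C8, and the trifluoromethyl group stands on the ring carbon para to that one.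

Which member has the lower, that is the more negative, reaction energy is said only for differences above 1.0 kcal/mol; either member's reaction energy is a difference between the reactant and the product, each at its lowest located minimum: right-hand side less left-hand side; the four numbers rest on the structures optimised in the gas phase; the four reaction energies are electronic energies, computed at B3LYP-D3(BJ)/def2-SVP. The isopropyl member has a reaction energy of 11.0 kcal/mol in the gas phase, the 4-(trifluoromethyl)phenyl member one of 9.8 kcal/mol; the 4-(trifluoromethyl)phenyl member's reaction energy is the lower of the two, by 1.2 kcal/mol. In a conductor-like polarizable continuum model of toluene the isopropyl member shows a reaction energy of 11.7 kcal/mol, the 4-(trifluoromethyl)phenyl member one of 10.5 kcal/mol; the difference comes to 1.2 kcal/mol, and the lower value belongs to the 4-(trifluoromethyl)phenyl member. Subtracting the isopropyl member's reaction energy from the 4-(trifluoromethyl)phenyl member's gives the energy of a formal exchange: the 4-(trifluoromethyl)phenyl member's reaction forwards, the isopropyl member's backwards. As the medium changes, the isopropyl member's reaction energy shifts by +0.7 kcal/mol, the 4-(trifluoromethyl)phenyl member's by +0.7 kcal/mol; the difference is -1.2 kcal/mol both times: unchanged to the tenth. In this class, where 75 pairs of 67 reactions are counted, a reaction energy shifts by 0.3 kcal/mol in the median, a difference by 0.1 kcal/mol (sizes only); eight in ten differences change by 0.3 kcal/mol at most; 44 pairs can be ranked in the gas phase, and in the conductor-like model of toluene the ranking is unchanged in 42, reversed in none and lost, as too close, in 2; that count includes this pair. If the pair is a new one of this class, the difference in the gas phase serves as the estimate in the conductor-like model of toluene, to within 0.3 kcal/mol eight times out of ten; the lower member stays the lower in 42 of 44 pairs that can be ranked; the 0.1 kcal/mol of a difference compares with 0.3 kcal/mol for a reaction energy on its own: at least double; the counts compare one setting with the other and give no verdict on the continuum model. The rule holds exactly here: the difference is the same to the tenth at both settings; the ranking is the same both times: the 4-(trifluoromethyl)phenyl member lies lower in the gas phase and in the conductor-like model of toluene.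

How often such an estimate holds was counted on some computed cases of the class; for further cases it may hold less often.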